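In `C[C:6](C)=[N:4][CH2:1]N` the imine carbon C6 carries two methyl groups and is doubly bonded to N4. N4 is in turn singly bonded to C1, a methylene carbon that also bears an amino group. H1 is one of the hydrogens on C1. In the product `C[C-:6](C)[NH:4][CH:1]=[NH2+]` this hydrogen sits on N4, C6 is drawn with a negative charge, and the amino nitrogen is drawn doubly bonded to C1 with a positive charge. Written with labels, the step is `C[C:6](C)=[N:4][CH2:1]N>>C[C-:6](C)[NH:4][CH:1]=[NH2+]`. Two bonds change as drawn: C1-H1 breaks and N4-H1 forms. C1 and N4 are direct neighbours, so the reacting atoms C1, H1 and N4 make up a ring of three atoms at the transition state.

What would one expect from the structures alone? The forecaster reasoned that the hydrogen would leave C1 with its bonding pair. It reasoned that the pair of the double bond would then be pushed onto C6, and that the lone pair of the amino group would fill the vacancy at C1. The forecaster argued that a shift through so tight a ring would be geometrically and orbitally poor. It thought that delivery of such a hydrogen to nitrogen would be unfavourable. The forecaster mistakenly held that the negative charge on C6 would have nothing to spread it out (the product is in fact an azomethine ylide, in which that charge is shared with C1), so a very high barrier was expected. The forecaster inferred that the transition state would look like the charge-separated product and should therefore come late. The carbon-hydrogen bond was expected to be gone ahead of the completion of the nitrogen-hydrogen bond. The forecaster assumed that a hop between neighbours would allow no intermediate, so a single stage was expected.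

Two conventions are needed for the walk along the path. For the energies, what follows is electronic energy at B3LYP-D3(BJ)/def2-SVP in the gas phase wherever nothing else is named, with each barrier counted from the minimum at the reactant end of the path. For the bonds, the bond orders are of Wiberg's kind, in the IAO basis.

The place to look on the way up is the position of H1 between its two partners: at 48% of the stretch of the path in which the bonds change the electronic energy at B3LYP-D3(BJ)/def2-SVP in the gas phase is 60.9 kcal/mol above the minimum at the reactant end of the path, with N4-H1 at 1.29 Å (bond order 0.34), C1-H1 at 1.39 Å (0.49). On the sequence of the two bonds, the blind forecast that C1-H1 would change before N4-H1 along the path has the numbers leaning in its favour: these bond orders put the breaking of C1-H1 ahead, though the lead is not wide enough on every measure for a firm call. Where does the top of the path lie? The calculation gives a 63.5 kcal/mol barrier in electronic energy above the minimum at the reactant end of the path at B3LYP-D3(BJ)/def2-SVP in the gas phase. A single-point energy on the same geometries gives a 69.7 kcal/mol barrier in electronic energy above the minimum at the reactant end of the path at ωB97M-V/def2-TZVP//B3LYP-D3(BJ)/def2-SVP in the gas phase. Against the path's own value, the blind forecast of 60.0 kcal/mol for the barrier in electronic energy above the minimum at the reactant end of the path at B3LYP-D3(BJ)/def2-SVP in the gas phase came out 3.5 kcal/mol too low. On the position of the saddle point, the blind forecast that the transition state would be late holds: judged by how far the bond changes have come, the transition state is late.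

Beyond the top the thing to watch is again the hydrogen and its two distances: at 79% of the stretch of the path in which the bonds change the electronic energy at B3LYP-D3(BJ)/def2-SVP in the gas phase is 58.3 kcal/mol above the minimum at the reactant end of the path, with N4-H1 at 1.09 Å (bond order 0.72), C1-H1 at 1.60 Å (0.14). As to the course of the whole path, the blind forecast that the path would run in one stage holds: along the path the bonds change in one stage.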